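I start with what is drawn. One molecule is `FC(F)(F)[C:2]#[N+:3][O-:8]`. C2 carries a trifluoromethyl group and is triply bonded to N3. N3 has a formal positive charge, and O8 next to it a formal negative one. The other molecule is `COC(=O)[C:5](F)=[CH2:9]`. C5 carries a fluorine and the methyl ester group. C9 is a plain methylene end.

Now I join them. C2-C5 forms. O8-C9 forms. C2-N3 drops to a double bond. C5-C9 drops to a single bond. That gives `COC(=O)[C@@:5]1(F)[C:2](C(F)(F)F)=[N:3][O:8][CH2:9]1`, a ring of five atoms as drawn, with fluorine and ester both on C5, which is now a stereocentre. The trifluoromethyl group stays on C2, next to C5.

At the saddle point the reacting atoms also form a ring of five atoms, and the ester carbonyl group is s-cis to the reacting C5-C9 double bond. The saddle point and the minima on both sides were optimised at B3LYP-D3(BJ)/def2-SVP in the gas phase. Every other level is a single point on those structures.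

What is open? How high is the barrier at the level that gave the structures? What do the two other levels give for it? What is the reaction energy at each of them? And by how much does each barrier differ from that of the geometry's own level?

I fix the convention before any energy: barriers are counted from the separated molecules; unless something else is named they are given in electronic energy, in the gas phase, at B3LYP-D3(BJ)/def2-SVP.

Barriers come next. For this step, keeping the structures of the saddle point and of the minima on both sides as B3LYP-D3(BJ)/def2-SVP gave them, the barrier in electronic energy above the separated molecules in the gas phase is 9.0 kcal/mol at B3LYP-D3(BJ)/def2-SVP, 14.0 kcal/mol at M06-2X/6-311+G(d,p) and 16.9 kcal/mol at ωB97X-D/def2-TZVP.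

Then the reaction energies, one level at a time. The geometry's own level yields a reaction energy in electronic energy between the separate, relaxed molecules of the two sides at B3LYP-D3(BJ)/def2-SVP in the gas phase that comes to -44.2 kcal/mol. The next level in my order has a reaction energy in electronic energy between the separate, relaxed molecules of the two sides at M06-2X/6-311+G(d,p)//B3LYP-D3(BJ)/def2-SVP in the gas phase that comes to -50.7 kcal/mol. The remaining one comes with a reaction energy in electronic energy between the separate, relaxed molecules of the two sides at ωB97X-D/def2-TZVP//B3LYP-D3(BJ)/def2-SVP in the gas phase that comes to -45.1 kcal/mol.

Now the shifts of the barrier, in the same order. Set against B3LYP-D3(BJ)/def2-SVP, M06-2X/6-311+G(d,p)//B3LYP-D3(BJ)/def2-SVP raises the barrier, counted from the separated molecules, by 5.1 kcal/mol, both in electronic energy in the gas phase. Set against B3LYP-D3(BJ)/def2-SVP, ωB97X-D/def2-TZVP//B3LYP-D3(BJ)/def2-SVP raises the barrier, counted from the separated molecules, by 7.9 kcal/mol, both in electronic energy in the gas phase.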